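The same cage, the same pyridine and the same chain of rings beyond it stand on both sides of this step, and every bond stays in place. Here is the molecule. `c1(c(sc(C)n1)-c1csc(n1)Nc1c[cH:3][c:1]([C:4]([N:2]2[C@H:7]3CN(C[C@@H:6]2COC3)c2ncc(C(F)(F)F)cn2)=[O:5])cn1)C` The carbonyl carbon C4 carries O5 and is bonded to C1 of the pyridine ring and to N2, the bridging nitrogen of the cage. N2 sits between the bridgehead carbons C6 and C7, which are joined by a path through the ring oxygen and by another through the nitrogen bearing the trifluoromethyl pyrimidine. C3 is the ring carbon beside C1, and across the ring from C1 an amine nitrogen links the pyridine to a thiazole that carries a dimethylthiazole. The moving part is C4-N2. The motion is a turn around the bond from carbon to nitrogen of a tertiary amide. Before the numbers, a word on where they come from. Structures and energies come from OrbMol v2, a neural network potential.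

Looking at the drawing alone, the forecaster treated C6 and C7 as almost mirror images and took start and end to be nearly equal along a roughly symmetric path, with only the twist of the pyridine ring telling them apart. The barrier, the forecaster reasoned, came from lost overlap between the nitrogen lone pair and the carbonyl, and that overlap looked somewhat weakened, as the aryl group on C4 competed for the carbonyl and the amino group across the ring fed it further, though the electron-poor ring nitrogen partly offset this. Both substituents on N2 were branched, with one bridgehead pressing on O5 and the other on the twisted ring at C3, and this crowding was taken to raise the start and trim the barrier. The cage also seemed to pinch the angle at N2, which made it easy for N2 to turn clearly pyramidal at the saddle, with its lone pair in the carbonyl plane. In the gas phase nothing surrounded the polar starting form to stabilize it, another reason to look for a modest barrier. The final call put the barrier below that of simple dialkyl amides, with the axis stretching as a partial double bond gave way to a single bond to a pyramidal nitrogen.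

Now the calculation. Gas-phase electronic energy is meant, measured from the starting form, except where stated. The step needs a 13.2 kcal/mol barrier in electronic energy and a free energy barrier of 13.4 kcal/mol at 298 K (Grimme's treatment of low modes). The path was traced from a single starting conformer. The guess for the barrier in electronic energy, 12.5 kcal/mol, was 0.7 kcal/mol too low. End minus start is 0.1 kcal/mol in electronic energy, too little to call one the lower. The free energy of the step at 298 K comes to -0.1 kcal/mol. The potential stands in for ωB97M-V/def2-TZVPD.

Turn now to the atoms around the axis. C6 and C7 trade places: C6 is on the side of O5 at the outset, C7 at the finish. At the top C6 and C7 straddle the carbonyl plane and lean toward O5. The torsion angle O5-C4-N2-C6 is about 5° at the outset, 64° at the top and about 150° at the finish. The dihedral angle O5-C4-N2-C7 is about -150° at the outset, -64° at the top and about -5° at the finish. At the top C4-N2 measures 1.43 Å; it is 1.37 Å at the outset and 1.37 Å at the finish. For the axis at the saddle point the guess stood at 1.45 Å, 0.02 Å too long. The sum of the three bond angles at N2 moves from 356° through about 340° at the top to 356°. C4-O5 goes from 1.22 Å through 1.21 Å at the top to 1.22 Å. C4-C1 runs from 1.49 Å at the outset to 1.48 Å at the top and to 1.49 Å at the finish. The pyridine joins in as well. A turn about C1-C4 comes with the motion. The twist about C1-C4 (zero when flat) goes from about 45° at the outset to about 0° at the top and to about 45° at the finish. Just one of the two paths over the top was followed.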